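Reading the groups off `CC[C@@:1]1(c2ccc(Br)cc2)[CH2:8][C:5](=O)[O:4]1>>CC[C:1](c1ccc(Br)cc1)=[CH2:8].O=[C:5]=[O:4]`: C1 carries an ethyl group and a para-bromophenyl ring, has a defined configuration as drawn, and bears no hydrogen. Its neighbour C8 is a plain methylene with two hydrogens and no substituent. C5, bonded to C8, is the carbonyl carbon and bears no hydrogen either; its other ring neighbour is O4, the ester oxygen, which is bonded back to C1. Note to self: the reactant is a cyclic ester, with one oxygen and three carbons in a ring of four atoms. The ring comes apart at two opposite sides: C8-C5 breaks and C1-O4 breaks. That cuts the reactant into two molecules. On one side, C8-C1 rises to a double bond, which gives an alkene with C8 as its methylene end and leaves C1 with no stereo configuration. On the other, O4-C5 rises to a double bond, and C5 leaves as carbon dioxide, double-bonded to both its oxygens.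

We have computed 33 reactions of this reaction's class ourselves and counted them into a card (the numbers of one class's reactions, counted together); as drawn, each of them is a loss of carbon dioxide from a beta-lactone ([2+2] cycloreversion to an alkene); all of them start from a 4,4-disubstituted, 3-substituted, 4-substituted or 3,3,4-trisubstituted beta-lactone. Measured from the minimum at the reactant end of the path, every barrier here is an electronic energy at ωB97M-V/def2-TZVP//B3LYP-D3(BJ)/def2-SVP in the gas phase. The card's median barrier is 41.7 kcal/mol, and eight of ten of its barriers lie between 34.9 kcal/mol and 47.1 kcal/mol. The card checks itself: one member is left out and estimated by the median of the rest, and so each in turn; the mean miss is 3.9 kcal/mol, and for 21% of the members the estimate comes within two kcal/mol. The other members' median gives this reaction 41.7 kcal/mol. Computed, this reaction's barrier comes to 35.4 kcal/mol. Held against the range that eight in ten of the card's barriers fill, this barrier lies inside it. The estimate is 6.3 kcal/mol too high; this miss is larger than the card's mean error, 3.9 kcal/mol. At the saddle point, C8-C5 measures 1.68 Å to 1.75 Å in eight of ten of the card's reactions, 1.73 Å by the card's estimate and 1.70 Å in the calculation; C1-O4 measures 2.19 Å to 2.30 Å in eight of ten of the card's reactions, 2.22 Å by the card's estimate and 2.29 Å in the calculation.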